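Which bonds have to be made and which broken in `CCC(C)(C)[C:4]#[CH:6].C[S:5][OH:1]>>CCC(C)(C)[C:4](=[CH2:6])[S@:5](C)=[O:1]`? The step drawn here, read from left to right, is a syn addition of a sulfenic acid to an alkyne over five centres, giving the vinyl sulfoxide. You make C6-H1 and C4-S5, and you break O1-H1. Which molecule brings which atoms? On the left you have `[CH:6]#[C:4]C(C)(C)CC`, the alkyne, with C4 and C6 joined by the triple bond. C6 carries one hydrogen, and C4 carries a carbon that bears two methyl groups and an ethyl group. Its partner `C[S:5][OH:1]` is the sulfenic acid: S5 carries a methyl group and O1, and O1 carries H1. H1 passes from O1 to C6. And what do you find on the right? You find one molecule, `[CH2:6]=[C:4]([S@:5](C)=[O:1])C(C)(C)CC`, the vinyl sulfoxide. C6-C4 drops to a double bond. C6 is now a methylene end, holding the former H1 and the hydrogen it came with. C4 has gained S5 and carries no hydrogen. Now look at the sulfur: S5 is bound to C4, to its methyl group and to O1, and you see O1 drawn with a double bond to it. The drawing also gives S5 a defined configuration.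

All energies are electronic energies in the gas phase; the two levels differ in how the energy is computed, not in the structures: the geometries are those of B3LYP-D3(BJ)/def2-SVP; by reaction energy is meant the difference between the separate, relaxed molecules of the two sides. At B3LYP-D3(BJ)/def2-SVP this step's reaction energy is -24.9 kcal/mol; at ωB97M-V/def2-TZVP it is -28.4 kcal/mol; the shift is -3.5 kcal/mol. Within the class, over 289 counted steps, shifts run from -5.1 kcal/mol to -2.8 kcal/mol in eight cases of ten, with a median of -4.4 kcal/mol; this step is among those counted and lies inside that span. For a further step in this class, the class's rule gives that step's reaction energy at ωB97M-V/def2-TZVP as the one at B3LYP-D3(BJ)/def2-SVP less 4.4 kcal/mol, usually to within 1.6 kcal/mol, that span's farthest reach from its median; that margin is on the change of level alone. On this step: -24.9 kcal/mol less 4.4 kcal/mol gives -29.3 kcal/mol; the value computed at ωB97M-V/def2-TZVP is -28.4 kcal/mol, a gap of 0.9 kcal/mol, inside the margin.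

How often such an estimate holds was counted on some computed cases of the class; for further cases it may hold less often.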